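In `O=[S@:3]1[O:1][CH2:8][CH:7]=[CH:9][C@@H:2]1c1ccccn1>>O=[S:3]=[O:1].c1ccc(/[CH:2]=[CH:9]\[CH:7]=[CH2:8])nc1`, C2 bears a pyridyl group, joined through the ring carbon next to the pyridine nitrogen, and one hydrogen; S3 bears an exocyclic oxygen, and C8 is a methylene group bonded to O1. The step drawn here, read from left to right, is a retro-hetero-Diels-Alder loss of sulfur dioxide from a sultine to a diene. The sultine `O=[S@:3]1[O:1][CH2:8][CH:7]=[CH:9][C@@H:2]1c1ccccn1` is a six-membered ring running S3, O1, C8, C7, C9, C2 and back to S3, with its one ring double bond between C7 and C9; S3 and C2 are both drawn as stereocentres. C2-S3 and C8-O1 break, and no new bond joins two atoms that stand apart in the sultine. The sulfur atom S3, with O1 and the exocyclic oxygen, leaves as `O=[S:3]=[O:1]`, in which O1-S3 rises to a double bond. The carbon chain C2, C9, C7, C8 becomes the diene `[CH2:8]=[CH:7]/[CH:9]=[CH:2]\c1ccccn1`: C2-C9 rises to a double bond, C7-C8 rises to a double bond, and C9-C7 drops to a single bond. The diene has the pyridyl group and C7 cis across C2-C9, and C8 is its terminal methylene group. The energies are electronic, in the gas phase; by reaction energy is meant the difference between the separate, relaxed molecules of the two sides; the geometries come from B3LYP-D3(BJ)/def2-SVP and stay the same at both levels. For this step the calculation gives a reaction energy of 12.4 kcal/mol at B3LYP-D3(BJ)/def2-SVP and of 2.2 kcal/mol at B3LYP-D3(BJ)/def2-TZVP, a shift of -10.2 kcal/mol. For this class (326 counted steps), shifts run from -11.6 kcal/mol to -10.1 kcal/mol in eight cases of ten, with a median of -10.8 kcal/mol; this step is among those counted and lies inside that span. On a further step of the class, its reaction energy at B3LYP-D3(BJ)/def2-SVP less 10.8 kcal/mol stands for the one at B3LYP-D3(BJ)/def2-TZVP, allowing 0.8 kcal/mol, that span's farthest reach from its median; it is the shift's spread that the margin measures: how near either level comes to the true value is another matter. Applied to this step, the rule turns 12.4 kcal/mol into 1.6 kcal/mol (less 10.8 kcal/mol); the calculation at B3LYP-D3(BJ)/def2-TZVP has 2.2 kcal/mol; the two values lie 0.6 kcal/mol apart, inside the margin.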